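`CC(C)/[CH:4]=[CH:2]\[CH2:7][B:3](C)C`

The boron atom B3 carries two methyl groups and sits on the methylene carbon C7. C7 is joined to C2, and C2 is double-bonded to C4, which carries an isopropyl group. The isopropyl group and C7 stand on the same side of that double bond. The step as drawn is `CC(C)/[CH:4]=[CH:2]\[CH2:7][B:3](C)C>>CC(C)[C@@H:4]([B:3](C)C)[CH:2]=[CH2:7]`. As drawn, from left to right, this step is a 1,3-borotropic shift of an allylboron compound. B3-C4 forms and B3-C7 breaks. C2-C7 rises to a double bond, and C2-C4 drops to a single bond.

From the structures one would expect the empty p orbital on boron to accept density from the pi bond. The breaking B3-C7 bond should feed the developing pi bond between C2 and C7. The forecaster pictured a compact bridged transition state with boron partly bonded to C7 and C4. The methyl groups on boron should be small enough to leave the approach to the alkene open. The forecaster expected the isopropyl group on C4 to add somewhat to the barrier as boron moved onto that carbon. For the two ends of the step, the forecaster reasoned that the product would be the less stable isomer. It expected the change from an internal cis alkene to a terminal vinyl group to cost energy, and it thought that moving boron from a primary to a secondary carbon would cost energy too. The forecaster expected relief of the cis arrangement to offset part of that penalty, so the step should be uphill.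

For the energies, the level is ωB97M-V/def2-TZVP//B3LYP-D3(BJ)/def2-SVP in the gas phase and the energies are given in electronic energy, unless something else is named; a barrier is counted from the reactant at its lowest located minimum. The calculation finds a barrier of 15.0 kcal/mol in electronic energy above the reactant at its lowest located minimum at ωB97M-V/def2-TZVP//B3LYP-D3(BJ)/def2-SVP in the gas phase. The blind forecast of 14.0 kcal/mol for the barrier in electronic energy above the reactant at its lowest located minimum at ωB97M-V/def2-TZVP//B3LYP-D3(BJ)/def2-SVP in the gas phase came out 1.0 kcal/mol too low, which counts as a hit.

The same saddle point can be quoted in other kinds of energy. Including zero-point energy leads to a barrier of 16.0 kcal/mol in electronic energy with zero-point energy above the reactant at its lowest located minimum at ωB97M-V/def2-TZVP//B3LYP-D3(BJ)/def2-SVP in the gas phase. Enthalpy comes next, with a barrier of 14.9 kcal/mol in enthalpy above the reactant at its lowest located minimum at ωB97M-V/def2-TZVP//B3LYP-D3(BJ)/def2-SVP in the gas phase. The next kind, taken between saddle point and reactant, is the quantity that enters the rate of a step, with the thermal and entropy terms of both included. The harmonic treatment yields a barrier of 19.0 kcal/mol in free energy (harmonic, 1 atm) above the reactant at its lowest located minimum at ωB97M-V/def2-TZVP//B3LYP-D3(BJ)/def2-SVP in the gas phase. A change of standard state gives a barrier of 19.0 kcal/mol in free energy (harmonic, 1 M) above the reactant at its lowest located minimum at ωB97M-V/def2-TZVP//B3LYP-D3(BJ)/def2-SVP in the gas phase. The treatment of the low modes then brings a barrier of 17.5 kcal/mol in free energy (low modes after Grimme, 1 atm) above the reactant at its lowest located minimum at ωB97M-V/def2-TZVP//B3LYP-D3(BJ)/def2-SVP in the gas phase. With both of these choices made, the value is a barrier of 17.5 kcal/mol in free energy (low modes after Grimme, 1 M) above the reactant at its lowest located minimum at ωB97M-V/def2-TZVP//B3LYP-D3(BJ)/def2-SVP in the gas phase.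

The count can also start elsewhere, and a second starting point yields a barrier of 15.0 kcal/mol in electronic energy above the minimum at the reactant end of the path at ωB97M-V/def2-TZVP//B3LYP-D3(BJ)/def2-SVP in the gas phase.

Where does the step lead? The path ends with a reaction energy in electronic energy between the minima at the two ends of the path at B3LYP-D3(BJ)/def2-SVP in the gas phase that comes to 2.9 kcal/mol. It also has a reaction energy in electronic energy between the minima at the two ends of the path at ωB97M-V/def2-TZVP//B3LYP-D3(BJ)/def2-SVP in the gas phase that comes to 2.3 kcal/mol. The step closes with a reaction energy in electronic energy between the separate, relaxed molecules of the two sides at ωB97M-V/def2-TZVP//B3LYP-D3(BJ)/def2-SVP in the gas phase that comes to 1.5 kcal/mol. The blind forecast of 2.5 kcal/mol for the reaction energy in electronic energy between the separate, relaxed molecules of the two sides at ωB97M-V/def2-TZVP//B3LYP-D3(BJ)/def2-SVP in the gas phase came out 1.0 kcal/mol too high, which counts as a hit.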